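What can be read off the drawing before any number is asked for? The reactant `[H]/[N:3]=[CH:1]\[C:8](O)=[CH:6]\N` is an open chain of four reacting atoms: N3, C1, C8 and C6. N3 is an imine nitrogen that bears one hydrogen and is double-bonded to C1. C8 carries a hydroxyl group, and C6 carries an amino group. In the product `N[C@@H:6]1[NH:3][CH:1]=[C:8]1O` these four atoms make up a four-membered ring. C6-N3 forms. C8-C6 drops to a single bond, C8-C1 rises to a double bond, and C1-N3 drops to a single bond.

How high should the barrier be, judged from the structures alone? The forecaster reasoned that the all-carbon ring closure gives the scale for the barrier. It thought that the lone pair on nitrogen could take part in making the new bond, which should spare that terminus a full rotation and ease the closure somewhat. The forecaster argued that the amino group stabilises the reactant through conjugation and makes its carbon a poorer partner for the lone pair, and that both effects would make the closure costlier. It reasoned that a donor turning outward as its carbon twists out of conjugation should give some of this back. The hydroxyl group was thought to add some stabilisation to the reactant that would be lost on closure. For the distance, the forecaster reasoned that a carbon-nitrogen contact should be shorter than the carbon-carbon contact of the parent closure, and that a late saddle point should shorten it further.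

Bond orders (Wiberg, IAO basis) and IAO charges are ours, at B3LYP-D3(BJ)/def2-SVP on the geometries of the RGD1 data set. The saddle point and the energies are that set's own: electronic energies at B3LYP-D3/TZVP in the gas phase, each side as the set optimised it. The set assigned the saddle point to this reaction with a trained classifier, and it reports no path followed from it at a DFT level.

How long is the new bond at the saddle point? The optimised structure has C6-N3 at 2.01 Å at the transition state. On this distance, the forecast of 2.02 Å for C6-N3 was 0.01 Å too long, which counts as a hit. How much of a bond is that? The analysis assigns a bond order of 0.51 for C6-N3, and C6-N3 stands at 50% of its change in bond order. What of the other three ring bonds? There one finds a bond order of 1.10 for C8-C6, a bond order of 1.54 for C8-C1 and a bond order of 1.34 for C1-N3. As to which side the saddle point looks like, this is a central transition state.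

Only now the energies. The calculation finds a 42.6 kcal/mol barrier above the reactant. The blind forecast of 40.0 kcal/mol for the barrier was 2.6 kcal/mol too low. How do the two sides compare? Ring closure comes with a reaction energy that comes to 31.7 kcal/mol. That leaves the way back, with a reverse barrier of 10.9 kcal/mol above the product.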